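Question: for the rearrangement `N#[C:2][C:3](=O)[N:9]=[C:4]=[N:5][CH3:1]>>N#[C:2]/[N:5]=[C:4](\[N:9]=[C:3]=O)[CH3:1]`, what does a reader of the bare structures foresee for the barrier and for the transition state, and what does the calculation give?

The forecaster could see the two drawn structures, the list of bonds that change, and the method that was to be applied. It could see no energy, no length and no bond order. The reactant `[CH3:1][N:5]=[C:4]=[N:9][C:3](=O)[C:2]#N` carries a methyl group, C1, on the nitrogen N5. N5 is doubly bonded to C4, and C4 is doubly bonded to N9. N9 bears the carbonyl carbon C3, and C3 bears the cyano carbon C2. In the product `[CH3:1]/[C:4]([N:9]=[C:3]=O)=[N:5]/[C:2]#N` the methyl group sits on C4, the cyano group sits on N5, and C3 has become the carbon of an isocyanate group. Read off the drawings, C1-N5 breaks and C1-C4 forms. Likewise C3-C2 breaks and N5-C2 forms. Everything happens inside one molecule.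

The forecaster reasoned that this is a double migration in which both wandering carbons would have to sit in bridging positions at once. It pictured the methyl carbon partly bonded to both of its partners, and it pictured the cyano carbon straddling its old and its new partner. The methyl shift was expected to be the costly part, because in the forecaster's view a saturated carbon has no orbital that comfortably spans two centres. The cyano shift should be easier, the forecaster argued, because the cyano carbon is linear. Reorganising four bonds at once should still cost more than a single ordinary shift would, and from this the forecaster inferred its value for the barrier. For the geometry it assumed that both breaking bonds would be stretched but not severed, and it guessed the same length for each of them. The forecaster thought the bridging pattern symmetric and the product somewhat more stable than the reactant, so it expected a transition state near the middle of the path.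

Now to the optimised structures, beginning with the methyl group. The starting structure has C1-N5 at 1.42 Å at the reactant end of the path, and the saddle point has C1-N5 at 2.17 Å at the transition state. On this distance, the forecast of 1.95 Å for C1-N5 came out 0.22 Å too short. The new partner of the methyl carbon is C4, and the saddle point shows C1-C4 at 1.56 Å.

The cyano group comes next. Its bond to the carbonyl carbon starts with C3-C2 at 1.49 Å at the reactant end of the path and is found with C3-C2 at 1.55 Å at the transition state. The forecast of 1.95 Å for C3-C2 came out 0.40 Å too long. The contact to the nitrogen appears as N5-C2 at 2.20 Å.

How far has each bond come? A word on terms: by bond order is meant the Wiberg bond order in the IAO basis, by charge the IAO charge, at B3LYP-D3(BJ)/def2-SVP. For the methyl pair, C1-N5 stands at 84% of its change in bond order at the transition state, and C1-C4 stands at 80% of its change in bond order. For the cyano pair, C3-C2 stands at 9% of its change in bond order, and N5-C2 stands at 16% of its change in bond order. Between the two breaking bonds, along the path C3-C2 lags behind C1-N5, and between the two forming bonds, along the path N5-C2 lags behind C1-C4. As for the methyl carbon's own two bonds, along the path C1-N5 and C1-C4 change together. The calculation also reports a synchronicity of 0.51 at the transition state. Over all four bonds, the four forming and breaking bonds have made 47% of their change in bond order on average at the transition state. Regarding the place of the saddle point on the path, the blind forecast that the transition state would be central holds: the transition state is central.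

Last comes the energy. The convention is this: the level is ωB97M-V/def2-TZVP//B3LYP-D3(BJ)/def2-SVP in the gas phase and the energies are given in electronic energy, unless something else is named; a barrier is counted from the minimum at the reactant end of the path. Between its two ends the rearrangement has a -22.4 kcal/mol reaction energy in electronic energy between the minima at the two ends of the path at ωB97M-V/def2-TZVP//B3LYP-D3(BJ)/def2-SVP in the gas phase. The climb to the saddle point comes out as a barrier of 65.2 kcal/mol in electronic energy above the minimum at the reactant end of the path at ωB97M-V/def2-TZVP//B3LYP-D3(BJ)/def2-SVP in the gas phase. Against that number, the blind forecast of 62.0 kcal/mol for the barrier in electronic energy above the minimum at the reactant end of the path at ωB97M-V/def2-TZVP//B3LYP-D3(BJ)/def2-SVP in the gas phase came out 3.2 kcal/mol too low.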